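The forecaster saw the structures of the reactants and the product, the bonds that change, the level, the medium and the question asked. It saw no energy, no length and no orbital from the calculation. The reaction as drawn is `[CH:1]#[N+:2][CH2-:8].COCC[C:7]#[CH:4]>>COCC[C:7]1=[CH:4][CH2:8][N:2]=[CH:1]1`. As drawn, from left to right, this step is a 1,3-dipolar cycloaddition of a nitrile ylide to an alkyne. Partner A is `[CH:1]#[N+:2][CH2-:8]`, which bears C1, N2 and C8, and partner B is `[CH:4]#[C:7]CCOC`, which bears C4 and C7.

The drawing alone supplies a good deal. In partner A, N2 stands between C1 and C8, with a formal positive charge on N2 and a formal negative charge on C8. In partner B, C4 is the terminal carbon of the triple bond and carries a hydrogen, while C7 carries the chain that ends in a methoxy group. Two bonds form, C1-C7 and C8-C4. C7-C4 is drawn as a triple bond in partner B and as a double bond in the product, and C1-N2 likewise goes from a triple bond in partner A to a double bond. The product, `COCCC1=CCN=C1`, contains a five-membered ring with one nitrogen atom.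

From these structures, the forecaster reasoned that partner A would be a very reactive dipole with a high-lying filled orbital concentrated on C8, a placement that is probably mistaken, since in a simple nitrile ylide that orbital spreads over both carbons and is usually held to be larger on C1. The forecaster judged partner B an essentially unactivated alkyne because its remote ether oxygen would neither withdraw nor donate strongly. The main orbital interaction was expected to run from the filled orbital of the dipole into the empty orbital of the alkyne. The forecaster reasoned that the chain on C7 would leave the larger lobe of that empty orbital on C4. The forecaster concluded that C8-C4 should run ahead of C1-C7 at the transition state. The forecaster pictured an asynchronous geometry with C8-C4 the shorter forming bond and C1-C7 the longer. The forecaster argued that so reactive a dipole should face a low barrier above the complex of the two partners. The transition state should then be early with both forming bonds still long.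

The calculation can now be taken up, beginning with the energies. The level is ωB97M-V/def2-TZVP//B3LYP-D3(BJ)/def2-SVP in the gas phase, the energies are given in electronic energy and a barrier is counted from the complex of the two partners, unless something else is named. For the step as a whole, the calculation gives a reaction energy of -92.5 kcal/mol in electronic energy between the minima at the two ends of the path at ωB97M-V/def2-TZVP//B3LYP-D3(BJ)/def2-SVP in the gas phase. The height of the saddle point between those two ends is the next question. Level after level on the same structures (the saddle point and the minima on both sides, from B3LYP-D3(BJ)/def2-SVP), the barrier in electronic energy above the complex of the two partners in the gas phase reads 12.6 kcal/mol at B3LYP-D3(BJ)/def2-SVP, 14.3 kcal/mol at M06-2X/def2-TZVP, 11.4 kcal/mol at PBE0-D3(BJ)/def2-TZVP, 14.8 kcal/mol at ωB97X-D/6-311+G(d,p) and 13.8 kcal/mol at ωB97M-V/def2-TZVP. The blind forecast of 8.0 kcal/mol for the barrier in electronic energy above the complex of the two partners at ωB97M-V/def2-TZVP//B3LYP-D3(BJ)/def2-SVP in the gas phase lies 5.8 kcal/mol under the calculated value.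

Part of that height can be traced to the reshaping of the reactants. The electronic distortion energy of partner B at B3LYP-D3(BJ)/def2-SVP in the gas phase, 8.5 kcal/mol, is smaller than that of partner A, 10.5 kcal/mol. Opposite these two costs stands an electronic interaction energy of -10.2 kcal/mol between the two distorted partners at the transition state at B3LYP-D3(BJ)/def2-SVP in the gas phase.

The geometry of the saddle point comes next. The optimised structure has a C1-C7 distance of 2.45 Å at the transition state. The forecast of 2.50 Å for C1-C7 is 0.05 Å longer than the calculated value and counts as a hit. The other forming bond appears as a C8-C4 distance of 2.43 Å. The forecast of 2.20 Å for C8-C4 is 0.23 Å shorter than the calculated value. In the closed ring, the calculation has a C1-C7 distance of 1.48 Å at the product end of the path and a C8-C4 distance of 1.50 Å.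

Lengths describe only the positions of the atoms, so the bonding needs a measure of its own. Here, by bond order is meant the Wiberg bond order in the IAO basis, by charge the IAO charge, at B3LYP-D3(BJ)/def2-SVP. The bond order of C1-C7 at the transition state, 0.21, and that of C8-C4, 0.22, are about the same. Within the two partners, the computed structure has C7-C4 with a bond order of 2.63 at the transition state and N2-C8 with a bond order of 1.48. Along the path the bonds change in one stage. Measured against the product, C1-C7 has covered 19% of the way to its product bond order at the transition state, and C8-C4 has covered 22% of the way to its product bond order.

There remains the position of the saddle point along the path. The two forming bonds have made 21% of their change in bond order on average. The blind forecast that the transition state would be early holds: the transition state is early.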